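`C[C:10]([CH3:8])=[CH:7][C-:3](C)[N+:2]#[C:9]c1ccoc1>>C[C:10](=[CH2:8])/[CH:7]=[C:3](C)\[N:2]=[CH:9]\c1ccoc1`

`CC(C)[C:9]#[N+:2][C-:3](C)[CH:7]=[C:10](C)[CH3:8]>>CC(C)/[CH:9]=[N:2]/[C:3](C)=[CH:7]\[C:10](C)=[CH2:8]`

Read from left to right, both reactions drawn here are of one class: each is a [1,6] shift of hydrogen from a methyl group, cis to the dipole on the far carbon of the vinyl group, to the nitrile carbon of a C-vinyl nitrile ylide, giving a 2-azatriene.

The two structures differ at one position: C9 bears a 3-furyl group in the 3-furyl member and an isopropyl group in the isopropyl member. All other atoms are the same in both reactants. Each reactant is a nitrile ylide with a carbon-nitrogen triple bond between C9 and N2. N2 carries the formal positive charge and is bonded to C3, which carries the formal negative charge. C3 bears a methyl group and C7, and C7 is double-bonded to C10. C10 bears two methyl groups, and one of them is C8, which holds H8. In both members the H8-C9 bond forms and the H8-C8 bond breaks. In the same step C8-C10 rises to a double bond, C7-C3 rises to a double bond and C10-C7 drops to a single bond. The changed group stands directly on C9, an atom that gains a bond, and is three bonds from C7 along the chain through N2 and C3. Each product has an open chain with double bonds at C8-C10 and C7-C3 and a carbon-nitrogen double bond between N2 and C9. In the product, C9 bears the former H8 and the group of its member.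

Both members' barriers are counted from the reactant at its lowest located minimum; no structure is optimised anew in the solvent model: the geometries are the gas-phase ones; a gap is called only where it is larger than 1.0 kcal/mol; every barrier below is an electronic energy at B3LYP-D3(BJ)/def2-SVP.

The 3-furyl member's barrier stands at 11.9 kcal/mol and the isopropyl member's at 10.8 kcal/mol in the gas phase; the gap is 1.1 kcal/mol, and the lower barrier is the isopropyl member's.

The 3-furyl member comes to a barrier of 13.2 kcal/mol in a conductor-like polarizable continuum model of acetonitrile, the isopropyl member to one of 11.9 kcal/mol; between the two lies a gap of 1.3 kcal/mol, the isopropyl member being the lower.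

Set against the gas phase, the conductor-like model of acetonitrile moves the 3-furyl member's barrier by +1.3 kcal/mol and the isopropyl member's by +1.1 kcal/mol; the gap between the two, counted as the isopropyl member's barrier less the 3-furyl member's, changes from -1.1 kcal/mol to -1.3 kcal/mol, by 0.2 kcal/mol.

Over 123 counted pairs, made of 113 reactions of this class, the median size of a barrier's move is 1.1 kcal/mol, that of a gap's move 0.2 kcal/mol; 0.6 kcal/mol or less is the move of eight gaps in ten; of the 40 pairs with a called gap in the gas phase the order is the same in the conductor-like model of acetonitrile for 33, the other way round for none and too close to call for 7; the class's count takes in this pair too.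

As for a further pair of this class, the gap in the gas phase carries over to the conductor-like model of acetonitrile as it is, within 0.6 kcal/mol in eight cases of ten; a barrier by itself moves by 1.1 kcal/mol in the median, at least twice as far as a gap (0.2 kcal/mol); these numbers leave aside how near the continuum model comes to the truth.

For this pair the gap's move is 0.2 kcal/mol: within the 0.6 kcal/mol that covers eight cases of ten; the pair's order holds: the isopropyl member has the lower barrier in the gas phase and in the conductor-like model of acetonitrile.

How often such an estimate holds was counted on some computed cases of the class; for further cases it may hold less often.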